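You start from the groups next to the reacting atoms in this reaction as drawn: `N#CC[N:1]=[N+:6]=[N-:9].N#C[C:2]#[CH:4]>>N#CC[n:1]1[n:6][n:9][c:2](C#N)[cH:4]1`. The step drawn here, read from left to right, is a 1,3-dipolar cycloaddition of an azide to an alkyne. What does each molecule bring? The azide is a chain of three nitrogens, N1, N6 and N9, with the formal plus charge on N6 and the formal minus charge on N9. N1 carries a methylene group, and that methylene group carries a cyano group. The alkyne has two carbons, C2 and C4, joined by a triple bond. C2 carries a cyano group, and C4 carries a hydrogen. Which new bonds do you need? Two: N1-C4 forms at the hydrogen-bearing carbon, and N9-C2 forms at the cyano-bearing carbon. And what do you get? The product is a five-membered ring of N1, N6, N9, C2 and C4, with C4 standing between N1 and C2. N6-N9, drawn double in the azide, and C4-C2, drawn triple in the alkyne, are ring bonds in the product. Each barrier stands above the separated molecules; every structure stays as optimised in the gas phase; a solvent model changes the energy alone; barriers are told in electronic energy, at B3LYP-D3(BJ)/def2-SVP. From the gas phase to a conductor-like polarizable continuum model of acetonitrile this step's barrier goes from 13.4 kcal/mol to 12.3 kcal/mol, a shift of -1.1 kcal/mol with the change of medium. Taking the 486 counted steps of the class together, the same change of medium shifts the barrier by +2.0 kcal/mol in the median, and by +1.0 kcal/mol to +3.1 kcal/mol in eight of ten; this step belongs to those counted and lies below that span. Where a further step of this class comes in, the class's rule gives that step's barrier in the conductor-like model of acetonitrile as the one in the gas phase plus 2.0 kcal/mol; the margin on that is 1.1 kcal/mol (so far does the span reach from its median); that margin is on the change of medium alone; at 1.1 kcal/mol the margin is over half of the median's 2.0 kcal/mol: the rule says which way the barrier shifts rather than how far. For the step at hand, 13.4 kcal/mol plus 2.0 kcal/mol gives 15.4 kcal/mol; the barrier computed in the conductor-like model of acetonitrile is 12.3 kcal/mol, a distance of 3.1 kcal/mol, outside the margin; without the 2.0 kcal/mol of the rule the gap is 1.1 kcal/mol, the smaller of the two: here the 2.0 kcal/mol takes the estimate further off.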